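`O=[CH:4][CH2:6][C:5](=O)[CH3:1]`

Bonds before anything else. H1-H4 forms. C1-H1 breaks, C4-H4 breaks, and C5-C6 breaks. That is one new bond against three lost ones.

Now I place the atoms. The starting molecule is `O=[CH:4][CH2:6][C:5](=O)[CH3:1]`. C4 is the aldehyde carbon and it carries H4. C6 is the methylene group between the two carbonyl carbons. C5 is the ketone carbon. C1 is the methyl carbon, and H1 is one of its hydrogens. I walk the chain: H4, C4, C6, C5, C1, H1. Six atoms in a row, with a hydrogen at each end.

If the two end hydrogens join, the chain closes on itself. At the saddle point the reacting atoms form a ring of six atoms. I commit to that.

What is left when the middle bond goes? C5 keeps its oxygen and C1. C4 keeps its oxygen and C6. C1-C5 rises to a double bond, and C6-C4 rises to a double bond. Each fragment is then `C=C=O`, and there are two of them. The third product is `[H][H]`. One molecule in, three molecules out.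

The whole step reads `O=[CH:4][CH2:6][C:5](=O)[CH3:1]>>O=[C:5]=[CH2:1].O=[C:4]=[CH2:6].[H][H]`.

The saddle point and the minima on both sides of it were optimised at B3LYP-D3(BJ)/def2-SVP. Every other level is a single point on those structures. Now I need energies, and a convention for them: what follows is electronic energy at B3LYP-D3(BJ)/def2-SVP in the gas phase wherever nothing else is named, with each barrier counted from the minimum at the reactant end of the path.

My questions are these. How high is the barrier at the geometry's own level? What does each of the other levels give for it? What does each give for the reaction energy? How many kcal/mol lie between each level and the geometry's own?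

Barriers come next, one functional after another. The calculation gives this: with the saddle point and the minima on both sides kept as optimised at B3LYP-D3(BJ)/def2-SVP, the barrier in electronic energy above the minimum at the reactant end of the path in the gas phase comes to 92.9 kcal/mol at B3LYP/def2-SVP, 97.3 kcal/mol at M06-2X/def2-TZVP, 98.1 kcal/mol at ωB97M-V/def2-TZVP and 91.7 kcal/mol at B3LYP-D3(BJ)/def2-SVP.

Reaction energies get their own turn. For the geometry's own level the calculation gives a reaction energy of 57.4 kcal/mol in electronic energy between the minima at the two ends of the path at B3LYP-D3(BJ)/def2-SVP in the gas phase. With the dispersion term left out it gives a reaction energy of 55.9 kcal/mol in electronic energy between the minima at the two ends of the path at B3LYP/def2-SVP//B3LYP-D3(BJ)/def2-SVP in the gas phase. The next functional gives a reaction energy of 54.1 kcal/mol in electronic energy between the minima at the two ends of the path at M06-2X/def2-TZVP//B3LYP-D3(BJ)/def2-SVP in the gas phase. The last one gives a reaction energy of 55.6 kcal/mol in electronic energy between the minima at the two ends of the path at ωB97M-V/def2-TZVP//B3LYP-D3(BJ)/def2-SVP in the gas phase.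

Now the shifts of the barrier, in the same order. As for the dispersion term, at B3LYP-D3(BJ)/def2-SVP, in electronic energy, the D3(BJ) dispersion term lowers the barrier, counted from the minimum at the reactant end of the path, by 1.3 kcal/mol. Then the second functional: going from B3LYP-D3(BJ)/def2-SVP to M06-2X/def2-TZVP//B3LYP-D3(BJ)/def2-SVP, in electronic energy in the gas phase, raises the barrier, counted from the minimum at the reactant end of the path, by 5.6 kcal/mol. Then the third: going from B3LYP-D3(BJ)/def2-SVP to ωB97M-V/def2-TZVP//B3LYP-D3(BJ)/def2-SVP, in electronic energy in the gas phase, raises the barrier, counted from the minimum at the reactant end of the path, by 6.5 kcal/mol.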